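`O=[C:6]1[C@H:10]2[CH:8]=[CH:5][C@@H:9]([O:3]1)[CH:4]=[CH:11]2>>O=[C:6]=[O:3].[cH:10]1[cH:8][cH:5][cH:9][cH:4][cH:11]1`

`COc1ccc([C:4]2=[CH:11][C@@H:10]3[C:6](=O)[O:3][C@H:9]2[CH:5]=[CH:8]3)cc1>>O=[C:6]=[O:3].COc1ccc(-[c:4]2[cH:9][cH:5][cH:8][cH:10][cH:11]2)cc1`

As drawn, from left to right, either reaction is a retro-Diels-Alder loss of carbon dioxide from the bicyclic adduct of a 2-pyrone and an alkyne.

The reacting skeleton is the same in both reactions: a bicyclic lactone whose bridgehead carbons, C9 and C10, are linked by three bridges of two atoms each. One bridge is the ester unit, with O3 bonded to C9 and the carbonyl carbon C6 bonded to C10. The other two bridges are alkenes: C8-C5 runs from C10 to C9, and C11-C4 does the same with C11 on C10 and C4 on C9. Any two of the bridges make up a six-membered ring with the two bridgeheads.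

Two bonds break in both members, C10-C6 and C9-O3, and the drawing has no new bond between atoms that were apart. The ester bridge leaves as carbon dioxide, and O3-C6 rises to a double bond. The carbons C9, C5, C8, C10, C11 and C4 remain as one ring, which is the benzene ring of the product.

The one change between the members is the group on C4: a hydrogen atom in the hydrogen member, a 4-methoxyphenyl group in the 4-methoxyphenyl member. C4 is an alkene carbon, and neither breaking bond ends on it. It is bonded directly to C9, which loses its bond to O3, while C11 stands between it and C10, which loses its bond to C6. The hydrogen member gives benzene and the 4-methoxyphenyl member gives a benzene ring with the 4-methoxyphenyl group on C4, each with carbon dioxide.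

At 1.0 kcal/mol or less a gap counts as too close to call; the barriers are given in electronic energy, in the gas phase; for either member a barrier is the height above the reactant at its lowest located minimum; each structure is the one optimised at B3LYP-D3(BJ)/def2-SVP, whatever the level of its energy.

At B3LYP/def2-SVP, the hydrogen member has a barrier of 14.2 kcal/mol and the 4-methoxyphenyl member one of 15.8 kcal/mol; the gap is 1.6 kcal/mol, and the lower barrier is the hydrogen member's.

The barriers at B3LYP-D3(BJ)/def2-SVP are 13.9 kcal/mol for the hydrogen member and 15.5 kcal/mol for the 4-methoxyphenyl member: the two lie 1.6 kcal/mol apart, and the hydrogen member has the lower barrier.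

The hydrogen member's barrier moves by -0.3 kcal/mol from B3LYP/def2-SVP to B3LYP-D3(BJ)/def2-SVP, the 4-methoxyphenyl member's by -0.3 kcal/mol: taken as the 4-methoxyphenyl member's barrier less the hydrogen member's, the gap is +1.6 kcal/mol before the change and after, the same to the tenth.

Taking the counted pairs of the class together, 329 pairs of 247 reactions, a barrier's move has a median size of 0.3 kcal/mol, a gap's move one of 0.1 kcal/mol, and eight of ten gaps move by no more than 0.3 kcal/mol; 126 of the pairs have a gap that is called at B3LYP/def2-SVP: at B3LYP-D3(BJ)/def2-SVP the order is kept in 116 of these, turned round in none and too close to call in 10; this pair is one of those counted.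

Where a further pair of the class comes in, carry the gap over from B3LYP/def2-SVP to B3LYP-D3(BJ)/def2-SVP unchanged and allow 0.3 kcal/mol, which covers eight cases of ten; the barriers themselves move at least twice as far: 0.3 kcal/mol in the median against 0.1 kcal/mol; these numbers leave aside how near either level comes to the truth.

This pair's gap moves by 0.0 kcal/mol, within the allowance of 0.3 kcal/mol; the hydrogen member has the lower barrier at B3LYP/def2-SVP and at B3LYP-D3(BJ)/def2-SVP alike: the order holds.

How often such an estimate holds was counted on some computed cases of the class; for further cases it may hold less often.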